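`[CoH:3]<-1(<-[CH2:5]=[CH:4]1Cc1c(nc2nc(-c3scc(n3)C)cn2c1C)OC)(<-[C-]#[O+])(<-[C-]#[O+])<-[P:2](c1ccccc1)(C)C`

The organic partner here is a terminal alkene, tied by a methylene link to a fused heteroaryl core that carries methoxy, methyl and methylthiazolyl groups, and it sits side-on on cobalt through C4 and C5, with H3 on the same metal. The step reads: `[CoH:3]<-1(<-[CH2:5]=[CH:4]1Cc1c(nc2nc(-c3scc(n3)C)cn2c1C)OC)(<-[C-]#[O+])(<-[C-]#[O+])<-[P:2](c1ccccc1)(C)C>>[Co:3]([CH2:5][CH2:4]Cc1c(OC)nc2nc(cn2c1C)-c1nc(C)cs1)(<-[P:2](C)(C)c1ccccc1)(<-[C-]#[O+])<-[C-]#[O+]`. In the end structure Co3 holds an alkyl chain through C5, and C4 carries the former H3. The step is a hydride shift from cobalt to the inner carbon of a bound alkene. At the start Co3 bears dimethylphenylphosphine and two carbon monoxide ligands. A neural network potential named OrbMol v2 produced both geometries and energies; OrbMol v2 aims to copy ωB97M-V/def2-TZVPD, and a small network taught at this level on like steps corrected geometries and energies alike. The alkene starts lined up with the bond from Co3 to H3. On Co3, P2 starts beside H3, and at the end it still stands beside H3.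

The forecaster had the structures, the type of step, the method and a remark on the start, and no number. The forecaster read the starting form as a crowded, electron-saturated cobalt hydride with its alkene already aligned, and it judged that H3 would pass easily to C4 through a ring-like arrangement of Co3, H3, C4 and C5. It reasoned that the carbon monoxide ligands withdrew electron density and kept the hydride mobile, while the phosphine donated electron density and pushed the barrier up slightly, though its place beside H3 might help drive the hydride across. It expected the heteroaryl-methyl group on C4 to act only mildly, being remote from the metal. It judged the product an unsaturated alkyl, gaining a strong carbon-hydrogen bond, relief of crowding and perhaps a weak donation from the chain into the vacant site, and it reasoned that losing the metal-hydrogen bond and the alkene's hold nearly cancelled those gains, leaving a mildly downhill step. From that picture it reasoned that the top of the barrier came somewhat early, with Co3-H3 stretched only modestly and C4-H3 still long.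

The zero is the first minimum, in gas-phase electronic energy. The computation gives an activation barrier of 2.7 kcal/mol. The barrier rests on a single starting conformer. The guess for the barrier, 9.0 kcal/mol, came out 6.3 kcal/mol too high. The step ends 5.8 kcal/mol below its start, leaving a return barrier of 8.5 kcal/mol. The guess of -5.0 kcal/mol for the end minus the start turned out 0.8 kcal/mol too high.

Now follow H3 through the step. C4-H3 forms while Co3-H3 and Co3-C4 turn into an agostic contact. At the end H3 and C4 are held by Co3 in an agostic contact, which the drawing does not show. C4-H3 moves from 1.63 Å at the top of the barrier to 1.17 Å in the final form. For C4-H3 at the saddle point the guess came to 1.70 Å, 0.07 Å too long. Co3-H3 is 1.48 Å in the starting form, 1.50 Å at the top of the barrier and 1.73 Å in the final form. On Co3-H3 at the transition state the forecaster gave 1.52 Å, which is 0.02 Å too long. The angle Co3-H3-C4 measures 86° at the top of the barrier. Then watch the carbons on the metal. In the starting form Co3-C4 is 2.23 Å, at the top of the barrier 2.14 Å, in the final form 2.21 Å. At the top of the barrier Co3-C5 is 2.07 Å, in the final form 1.96 Å. C4-C5 goes from 1.36 Å through 1.40 Å at the top of the barrier to 1.50 Å. Co3-P2 goes from 2.17 Å through 2.20 Å at the top of the barrier to 2.22 Å.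

Keep the following in mind when you use these figures. One barrier of the step, forward or back, is near the method's error. Zero-point energy is left out of the electronic energies, while a hydrogen moves in this step. All three points were computed as singlets. Forms with the ligands rearranged were not computed. No other reactive group of the molecule was tried. Only this step of the cycle was calculated. The calculation did not choose which carbon ends on cobalt; the drawing set it.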